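Does it matter to the barrier which end of a cyano alkyne bonds to the ring carbon that carries a tert-butyl group?

The diene is `CC(C)(C)[C:5]1=[CH:9][CH:2]=[CH:7]C1`, a five-membered ring. C5 bears the tert-butyl group, C5-C9 and C2-C7 are its double bonds, and a methylene carbon closes the ring between C7 and C5. The partner is `N#C[C:8]#[CH:4]`, in which C8 bears the cyano group and C4 bears a hydrogen. C5 and C7 are the two ends of the diene, C4 and C8 the two ends of the triple bond. Two pairings are open.

The meta path is drawn as `CC(C)(C)[C:5]1=[CH:9][CH:2]=[CH:7]C1.N#C[C:8]#[CH:4]>>CC(C)(C)[C@@:5]12C[C@@H:7]([CH:2]=[CH:9]1)[C:8](C#N)=[CH:4]2`. Here C5-C4 forms and C7-C8 forms, and the carbon with the cyano group ends up bonded to C7, away from the tert-butyl carbon. The ortho path is drawn as `CC(C)(C)[C:5]1=[CH:9][CH:2]=[CH:7]C1.N#C[C:8]#[CH:4]>>CC(C)(C)[C@:5]12C[C@H:7]([CH:2]=[CH:9]1)[CH:4]=[C:8]2C#N`. Here C5-C8 forms and C7-C4 forms, and the carbon with the cyano group ends up bonded directly to C5. On each path, C5-C9 and C2-C7 drop to single bonds, C9-C2 rises to a double bond, and the triple bond C4-C8 drops to a double bond. The fork therefore lies only in the pairing. How high is the barrier on each path? Are the two barriers apart at all? Do the two new bonds keep pace with each other?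

Each path passes through a transition state in which the reacting atoms form a ring of six atoms: C5, C9, C2, C7, C4 and C8. How far have these atoms come on the way to the product? By bond order is meant the Wiberg bond order in the IAO basis, by charge the IAO charge, at B3LYP-D3(BJ)/def2-SVP. In the calculation, the transition state is early in both paths.

How high do the two saddle points stand above the common start? For the energies, here the level is ωB97M-V/def2-TZVP//B3LYP-D3(BJ)/def2-SVP in the gas phase, energies are told in electronic energy and a barrier is measured from the separated molecules, save where something else is named. The barrier in electronic energy above the separated molecules at ωB97M-V/def2-TZVP//B3LYP-D3(BJ)/def2-SVP in the gas phase on the ortho path, 15.5 kcal/mol, and that on the meta path, 15.6 kcal/mol, are about the same. Put as a single gap, the barrier in electronic energy above the separated molecules at ωB97M-V/def2-TZVP//B3LYP-D3(BJ)/def2-SVP in the gas phase of the meta path and that of the ortho path lie 0.1 kcal/mol apart, which counts as about the same. On the pairing asked about at the start, the ortho path and the meta path lie too close to name a winner.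

And the two products at the end of the paths? The reaction energy in electronic energy between the separate, relaxed molecules of the two sides at ωB97M-V/def2-TZVP//B3LYP-D3(BJ)/def2-SVP in the gas phase on the ortho path, -40.3 kcal/mol, and that on the meta path, -40.5 kcal/mol, are about the same.

What do the saddle points themselves look like side by side? The two paths are about the same in the mean share of their change in bond order that the two forming bonds have made and the charge on C7, all at the transition state. Do the two new bonds keep pace? The synchronicity at the meta transition state, 0.80, is larger than that at the ortho transition state, 0.53. Which of the two new bonds has come further on the ortho path? At the ortho transition state, C7-C4 is further along than C5-C8.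

How is charge shared out over C5 and the two alkyne carbons? The ortho transition state has a charge of 0.06 e on C5 at the ortho transition state, a charge of -0.13 e on C8 and a charge of -0.14 e on C4. The meta transition state has a charge of 0.04 e on C5 at the meta transition state, a charge of -0.16 e on C4 and a charge of -0.10 e on C8.

One further comparison of the two barriers stands beside the one above: the barrier in electronic energy above the separated molecules at B3LYP-D3(BJ)/def2-SVP in the gas phase on the meta path, 10.6 kcal/mol, is higher than that on the ortho path, 8.3 kcal/mol.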